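Which bonds have to be made and broken in `CC(C)C[C:7]1=[C:8](Cl)[CH2:3][C:4](=[O:1])[CH2:9]1>>CC(C)C[C:7]([C:8](Cl)=[CH2:3])=[CH2:9].[C-:4]#[O+:1]`? C3-C4 and C9-C4 have to break. No bond between two separate atoms has to be made. The ring has five atoms: C3, C4, C9, C7 and C8. C7 carries the branched alkyl chain, C8 carries the chlorine, and C4 carries O1. C4 and O1 leave as carbon monoxide. C3-C8 rises to a double bond. C7-C9 rises to a double bond. C8-C7 drops to a single bond. C4-O1 rises to a triple bond. That is my bookkeeping, and I commit to it.

As drawn, from left to right, this step is a cheletropic loss of carbon monoxide from a cyclic ketone to a diene.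

Now I want energies. The saddle point and the minima on both sides were optimised at B3LYP-D3(BJ)/def2-SVP. I take that as my starting level. Every other level here is a single point on those structures. How high is the barrier at the starting level? What does each other level give for it? And what does each give for the reaction energy?

The level is B3LYP-D3(BJ)/def2-SVP in the gas phase and the energies are given in electronic energy, unless something else is named; a barrier is counted from the reactant at its lowest located minimum.

I begin with the barrier. The calculation gives a barrier in electronic energy above the reactant at its lowest located minimum at B3LYP-D3(BJ)/def2-SVP in the gas phase that comes to 55.6 kcal/mol. I write that down as my reference.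

Next I take B3LYP-D3(BJ)/6-31G(d). Computed this way, the step has a barrier in electronic energy above the reactant at its lowest located minimum at B3LYP-D3(BJ)/6-31G(d)//B3LYP-D3(BJ)/def2-SVP in the gas phase that comes to 54.0 kcal/mol.

Then comes PBE0-D3(BJ)/def2-TZVP. That single point yields a barrier in electronic energy above the reactant at its lowest located minimum at PBE0-D3(BJ)/def2-TZVP//B3LYP-D3(BJ)/def2-SVP in the gas phase that comes to 59.6 kcal/mol.

Now the two sides of the step, with the diene and carbon monoxide apart. The starting level assigns the step a 32.8 kcal/mol reaction energy in electronic energy between the separate, relaxed molecules of the two sides at B3LYP-D3(BJ)/def2-SVP in the gas phase. The next single point assigns it a 32.6 kcal/mol reaction energy in electronic energy between the separate, relaxed molecules of the two sides at B3LYP-D3(BJ)/6-31G(d)//B3LYP-D3(BJ)/def2-SVP in the gas phase. The remaining single point gives a 37.9 kcal/mol reaction energy in electronic energy between the separate, relaxed molecules of the two sides at PBE0-D3(BJ)/def2-TZVP//B3LYP-D3(BJ)/def2-SVP in the gas phase.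

I return to the barrier and take each level against the starting level, in the same order.

In electronic energy in the gas phase, the change from B3LYP-D3(BJ)/def2-SVP to B3LYP-D3(BJ)/6-31G(d)//B3LYP-D3(BJ)/def2-SVP lowers the barrier, counted from the reactant at its lowest located minimum, by 1.6 kcal/mol.

Then, in electronic energy in the gas phase, the change from B3LYP-D3(BJ)/def2-SVP to PBE0-D3(BJ)/def2-TZVP//B3LYP-D3(BJ)/def2-SVP raises the barrier, counted from the reactant at its lowest located minimum, by 4.0 kcal/mol. Outside that comparison, ωB97M-V/def2-TZVP, which benchmarks usually find more accurate, gives this step a reaction energy of +27.5 kcal/mol on the same geometries. ωB97M-V/def2-TZVP also gives this step a barrier of 58.0 kcal/mol, though there it is not clearly the better level.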